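`C[C:2](=O)[N:1](C)[CH2:6][C:7](N)=O`

The bonds at stake are C2-C7, C6-C7, N1-C2 and C6-N1, in this reaction: `C[C:2](=O)[N:1](C)[CH2:6][C:7](N)=O>>C[N:1]=[CH2:6].C[C:2](=O)[C:7](N)=O`. A carbon-carbon bond forms, a carbon-carbon bond breaks, a carbon-nitrogen bond breaks and a carbon-nitrogen single bond becomes a double bond: this step and the other members of its class, steps that start from one molecule, taken from two public data sets and computed anew, share this pattern of bonds. In the steps of one class the same bonds change and the same ones share an atom; the members have at most 10 non-hydrogen atoms.

What is the starting molecule? It is an open chain carrying two amide groups. C2, the carbonyl carbon of the acetyl group, bears a methyl group and an oxygen and is bonded to N1. N1 is a tertiary amide nitrogen: beside C2 it bears a methyl group and the methylene carbon C6. C6 links N1 to C7, the carbonyl carbon of a primary amide, which bears an oxygen and an amino group.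

Which bonds go, and which one is new? N1-C2 breaks, and C6-C7 breaks as well. C2-C7 forms and joins the two carbonyl carbons. C6-N1 rises to a double bond.

What do the reacting atoms make at the saddle point? There N1, C2, C7 and C6 form a ring of four atoms.

What comes out? One molecule becomes two. One is a small imine, with a methyl group on N1 and a methylene end at C6. The other is a keto amide, in which the ketone carbon C2 now bears the amide carbon C7.

Counted from the minimum at the reactant end of the path: electronic energies, gas phase, geometries from B3LYP-D3(BJ)/def2-SVP throughout. From B3LYP/def2-SVP to B3LYP-D3(BJ)/def2-SVP this step's barrier goes from 91.9 kcal/mol to 91.3 kcal/mol: by -0.6 kcal/mol. That move has a median of -0.6 kcal/mol in its class (162 steps computed alike) and runs from -1.7 kcal/mol to +0.2 kcal/mol in eight of ten: this step lies inside that span. The class's median move, -0.6 kcal/mol, is smaller than the allowance: on a next step of this class computed alike it is the allowance that counts: 1.1 kcal/mol around the barrier at B3LYP/def2-SVP with the median added, as in eight of ten or more of these steps. If nothing is added, this step's barrier at B3LYP/def2-SVP is 0.6 kcal/mol off the one at B3LYP-D3(BJ)/def2-SVP; the class's median added gives a sum of 91.3 kcal/mol, 0.0 kcal/mol away: within the allowance. The 162 steps counted include this step.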